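`C#C[CH2:2]N[CH:7]=[O:1]`

Question: for the shift of H2 from C2 to O1 in `C#C[CH2:2]N[CH:7]=[O:1]`, how high is the barrier, and by how much does that number move when the level of theory is changed while the geometries are kept?

The ring in which the bonds change at the saddle point has five atoms: C2, the nitrogen, C7, O1 and the migrating H2. In the reactant `C#C[CH2:2]N[CH:7]=[O:1]`, C2 is the methylene carbon between the ethynyl group and the nitrogen, and the nitrogen carries the formyl group made of C7 and O1. H2 starts on C2. The bond C2-H2 breaks and the bond O1-H2 forms in the same step. O1-C7, drawn double in the reactant, drops to a single bond in the product. The product `C#C[CH-:2]N[CH+:7][OH:1]` is drawn with a negative formal charge on C2 and a positive formal charge on C7, and with a hydroxyl group where the carbonyl oxygen was. The whole change is `C#C[CH2:2]N[CH:7]=[O:1]>>C#C[CH-:2]N[CH+:7][OH:1]`.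

Two things are open. What does the climb to the saddle point cost? Where does the product lie relative to the reactant? An energy needs a convention, and it is this one: what follows is electronic energy at B3LYP-D3(BJ)/def2-SVP in the gas phase wherever nothing else is named, with each barrier counted from the minimum at the reactant end of the path.

For the geometry's own level, the calculation gives a barrier of 45.7 kcal/mol in electronic energy above the minimum at the reactant end of the path at B3LYP-D3(BJ)/def2-SVP in the gas phase. For the product it gives a reaction energy of 44.4 kcal/mol in electronic energy between the minima at the two ends of the path at B3LYP-D3(BJ)/def2-SVP in the gas phase.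

Next comes the same functional and basis set with the dispersion term left off, as a single point on each of the optimised structures. Here the calculation gives a barrier of 46.0 kcal/mol in electronic energy above the minimum at the reactant end of the path at B3LYP/def2-SVP//B3LYP-D3(BJ)/def2-SVP in the gas phase. Against the geometry's own level, going from B3LYP-D3(BJ)/def2-SVP to B3LYP/def2-SVP//B3LYP-D3(BJ)/def2-SVP, in electronic energy in the gas phase, moves the barrier, counted from the minimum at the reactant end of the path, by 0.3 kcal/mol, which counts as about the same. For the product, this level yields a reaction energy of 44.5 kcal/mol in electronic energy between the minima at the two ends of the path at B3LYP/def2-SVP//B3LYP-D3(BJ)/def2-SVP in the gas phase.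

The remaining level changes both the functional and the basis set, again as single points on the same structures. What does it make of the climb? The calculation gives a barrier of 49.2 kcal/mol in electronic energy above the minimum at the reactant end of the path at ωB97M-V/def2-TZVP//B3LYP-D3(BJ)/def2-SVP in the gas phase. For the product it gives a reaction energy of 50.3 kcal/mol in electronic energy between the minima at the two ends of the path at ωB97M-V/def2-TZVP//B3LYP-D3(BJ)/def2-SVP in the gas phase. As for the shift, going from B3LYP-D3(BJ)/def2-SVP to ωB97M-V/def2-TZVP//B3LYP-D3(BJ)/def2-SVP, in electronic energy in the gas phase, raises the barrier, counted from the minimum at the reactant end of the path, by 3.5 kcal/mol.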